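`C[c:7]1[cH:4]c[nH:5][cH:6]1`

C7-H4 forms and C4-H4 breaks. That is the whole of the atom traffic, as I read it off `C[c:7]1[cH:4]c[nH:5][cH:6]1>>C[C@H:7]1[C-:4]=C[NH:5][CH+:6]1`.

I start from `C[c:7]1[cH:4]c[nH:5][cH:6]1`. It is a five-membered ring with one nitrogen, N5, and a methyl group on C7. H4 sits on C4. C4 and C7 are neighbours in the ring, so H4 only has to move to the next carbon.

What does that leave? In `C[C@H:7]1[C-:4]=C[NH:5][CH+:6]1` C7 carries four substituents: the methyl group, the former H4, C4 and C6. C4 has given up its hydrogen and is drawn with a negative formal charge. C6, between C7 and N5, is drawn with a positive formal charge. The ring is still there, but two of its carbons now bear opposite charges. I note that and move on.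

Now the questions. How high is the saddle point for this hydrogen shift? How does the product end stand against the reactant end? And how far does the barrier depend on the level that evaluates it?

I need a convention for that: barriers are counted from the minimum at the reactant end of the path; unless something else is named they are given in electronic energy, in the gas phase, at B3LYP-D3(BJ)/def2-SVP. The saddle point and both minima were optimised there, and every other level is a single point on those structures.

I take the geometry's own level to begin with. The shift of H4 costs an 85.2 kcal/mol barrier in electronic energy above the minimum at the reactant end of the path at B3LYP-D3(BJ)/def2-SVP in the gas phase. The product end comes with a reaction energy of 81.0 kcal/mol in electronic energy between the minima at the two ends of the path at B3LYP-D3(BJ)/def2-SVP in the gas phase.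

Next I leave out the dispersion term and keep the basis set. The result is an 85.2 kcal/mol barrier in electronic energy above the minimum at the reactant end of the path at B3LYP/def2-SVP//B3LYP-D3(BJ)/def2-SVP in the gas phase. Set against the starting level, in electronic energy in the gas phase, the change from B3LYP-D3(BJ)/def2-SVP to B3LYP/def2-SVP//B3LYP-D3(BJ)/def2-SVP moves the barrier, counted from the minimum at the reactant end of the path, by 0.0 kcal/mol, which counts as about the same. For the two ends I find a reaction energy of 81.2 kcal/mol in electronic energy between the minima at the two ends of the path at B3LYP/def2-SVP//B3LYP-D3(BJ)/def2-SVP in the gas phase.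

Then the first of the two levels with the triple-zeta basis. Here the hydrogen shift has an 83.9 kcal/mol barrier in electronic energy above the minimum at the reactant end of the path at M06-2X/def2-TZVP//B3LYP-D3(BJ)/def2-SVP in the gas phase. As for the shift, in electronic energy in the gas phase, the change from B3LYP-D3(BJ)/def2-SVP to M06-2X/def2-TZVP//B3LYP-D3(BJ)/def2-SVP lowers the barrier, counted from the minimum at the reactant end of the path, by 1.3 kcal/mol. The ends of the path are separated by a reaction energy of 80.4 kcal/mol in electronic energy between the minima at the two ends of the path at M06-2X/def2-TZVP//B3LYP-D3(BJ)/def2-SVP in the gas phase.

One level remains. It yields an 82.7 kcal/mol barrier in electronic energy above the minimum at the reactant end of the path at ωB97M-V/def2-TZVP//B3LYP-D3(BJ)/def2-SVP in the gas phase, and for the ends a reaction energy of 78.4 kcal/mol in electronic energy between the minima at the two ends of the path at ωB97M-V/def2-TZVP//B3LYP-D3(BJ)/def2-SVP in the gas phase. Against the geometry's own level, in electronic energy in the gas phase, the change from B3LYP-D3(BJ)/def2-SVP to ωB97M-V/def2-TZVP//B3LYP-D3(BJ)/def2-SVP lowers the barrier, counted from the minimum at the reactant end of the path, by 2.5 kcal/mol.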